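The phenoxy member: `C[C:2]#[N+:8][CH-:7][C:3](Oc1ccccc1)=[CH2:1]>>C[C:2]1=[N:8][CH:7]=[C:3](Oc2ccccc2)[CH2:1]1`. The acetyl(methyl)amino member: `CC(=O)N(C)[C:3](=[CH2:1])[CH-:7][N+:8]#[C:2]C>>CC(=O)N(C)[C:3]1=[CH:7][N:8]=[C:2](C)[CH2:1]1`. Taken from left to right as drawn, each of the two reactions is a 1,5-electrocyclisation of a C-vinyl nitrile ylide.

Same in both reactions: the five-atom chain C1, C3, C7, N8, C2, with a methylene end at C1 and a methyl group on C2. On the left-hand side each member is open-chain: C1 is doubly bonded to C3, C3 singly to C7, and N8 triply to C2, with a formal minus charge on C7 and a formal plus charge on N8. On the right-hand side each member is a neutral five-membered ring built from those same five atoms, with N8 as its one nitrogen. C2-C1 is the new bond, and it closes the ring. C7-C3 rises to a double bond. C3-C1 drops to a single bond. C2-N8, triple on the left, is double on the right. Both formal charges are gone.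

The changed group is the substituent on C3: a phenoxy group bound through its oxygen in the phenoxy member, an acetyl(methyl)amino group bound through its nitrogen in the acetyl(methyl)amino member. On both sides it stands directly on C3, an atom whose bonds change. C1, one end of the new bond, is a direct neighbour of C3; C2, the other end, is further off.

Reactants and products keep the structures optimised at B3LYP-D3(BJ)/def2-SVP, where their harmonic frequencies are computed as well; for both members the reaction energy is taken between the reactant and the product, each at its lowest located minimum, right-hand side less left-hand side; reaction energies are ranked with their signs, the more negative being the lower, and not ranked at 1.0 kcal/mol or less apart; neither the level nor the medium changes: each number is a reaction energy at B3LYP-D3(BJ)/def2-SVP in the gas phase; the conditions behind a free energy are an ideal gas at 1 atm for each molecule, and 298.15 K. The phenoxy member has a reaction energy of -38.9 kcal/mol in electronic energy, the acetyl(methyl)amino member one of -44.1 kcal/mol; the two differ by 5.2 kcal/mol, with the acetyl(methyl)amino member the lower. In free energy the reaction energy of the phenoxy member is -34.8 kcal/mol and that of the acetyl(methyl)amino member -38.7 kcal/mol; the difference comes to 3.9 kcal/mol, and the lower value belongs to the acetyl(methyl)amino member. On paper, the acetyl(methyl)amino member's reaction forwards and the phenoxy member's backwards add up to an exchange, whose energy is the acetyl(methyl)amino member's reaction energy less the phenoxy member's. As the kind of energy changes, the phenoxy member's reaction energy shifts by +4.1 kcal/mol, the acetyl(methyl)amino member's by +5.4 kcal/mol; that takes the difference from -5.2 kcal/mol to -3.9 kcal/mol: a change of 1.3 kcal/mol. For 121 counted pairs from 108 reactions of the class, this change of the kind of energy shifts a reaction energy by 3.9 kcal/mol and the difference within a pair by 0.7 kcal/mol, median sizes; in eight pairs out of ten the difference changes by at most 1.1 kcal/mol; for the 82 pairs that can be ranked in electronic energy, the ranking in free energy is the same in 79, reversed in none and too close to call in 3; the pairs counted for the class include this pair. In the case of one more pair from this class, the difference in electronic energy serves as the estimate in free energy, to within 1.1 kcal/mol eight times out of ten; of the 82 ranked pairs the ranking survives in 79; single reaction energies are shifted at least twice as much, 3.9 kcal/mol against 0.7 kcal/mol in the median; the accuracy of the harmonic treatment is not what these counts test. For this pair the rule is off by 1.3 kcal/mol, a miss outside the 1.1 kcal/mol that covers eight pairs in ten; the acetyl(methyl)amino member stays the lower member, in electronic energy and in free energy.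

How often such an estimate holds was counted on some computed cases of the class; for further cases it may hold less often.

B3LYP-D3(BJ)/def2-SVP puts the electronic reaction energies too high: on the same geometries ωB97M-V/def2-TZVP gives -47.1 kcal/mol for the phenoxy member and -52.1 kcal/mol for the acetyl(methyl)amino member.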